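`[CH2:1]=[CH:2][CH:8]=[CH2:3].COC(=O)[C:4](Br)=[CH2:5]`

Notes to self, halogen pair. What stays the same in both reactions: the diene `[CH2:1]=[CH:2][CH:8]=[CH2:3]`, the ester group on C4, the methylene end C5, and the list of bonds that change. Two bonds form, C1-C5 and C3-C4. C2-C8 rises to a double bond, C1-C2 and C8-C3 drop to single bonds, and C5-C4 drops to a single bond. The products are `COC(=O)[C@@:4]1(Br)[CH2:3][CH:8]=[CH:2][CH2:1][CH2:5]1` and `COC(=O)[C@@]1(F)CC=CCC1`, each a six-membered ring with the ester group and the halogen on one carbon.

The one change is that halogen. The bromo member starts from `[CH2:5]=[C:4](Br)C(=O)OC`, the fluoro member from `[CH2:5]=[C:4](F)C(=O)OC`. The group sits directly on C4, an atom that gains a bond, namely C3-C4. C5, at the other end of that alkene, carries hydrogens in both partners.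

Open questions. What does the swap do to the barrier? What happens at the bond on the substituted carbon? How evenly do the two new bonds come in? Where does the step end?

Energies, then. For everything below, barriers are counted from the separated molecules; unless something else is named they are given in electronic energy, in the gas phase, at ωB97M-V/def2-TZVP//B3LYP-D3(BJ)/def2-SVP. From the fluoro member to the bromo member the barrier in electronic energy above the separated molecules at ωB97M-V/def2-TZVP//B3LYP-D3(BJ)/def2-SVP in the gas phase goes down by 2.2 kcal/mol, from 18.9 kcal/mol to 16.7 kcal/mol.

Now each transition state. By bond order is meant the Wiberg bond order in the IAO basis, at B3LYP-D3(BJ)/def2-SVP. The halogen sits on C4. The bond to ask about is C3-C4, and then C1-C5, its partner at the unsubstituted end. Which of the two has come further in each member? At the transition state of the bromo member, C1-C5 is further along than C3-C4. C1-C5 is further along than C3-C4 at the transition state of the fluoro member. And the place of each saddle point along the path? In the calculation, the transition state is early in both members.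

Member against member, bond by bond: the two members are about the same in the mean share of their change in bond order that the two forming bonds have made, the share of its change in bond order that C1-C5 has made and the share of its change in bond order that C3-C4 has made, all at the transition state.

How evenly do the two bonds change? The synchronicity at the transition state of the bromo member, 0.65, is smaller than that at the transition state of the fluoro member, 0.71.

Where does the step end? Going from the separated molecules to the rings, the reaction energy in electronic energy between the separate, relaxed molecules of the two sides at ωB97M-V/def2-TZVP//B3LYP-D3(BJ)/def2-SVP in the gas phase for the fluoro member, -49.0 kcal/mol, is higher than that for the bromo member, -50.4 kcal/mol.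

One last look at the two barriers: the barrier in electronic energy above the separated molecules at B3LYP-D3(BJ)/def2-SVP in the gas phase for the bromo member, 9.7 kcal/mol, is lower than that for the fluoro member, 11.7 kcal/mol.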